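Start with the groups on the reacting atoms of the alkyne `Clc1cccc(C[C:8]#[CH:2])c1`: the triple bond is terminal, with C2 carrying one hydrogen and C8 carrying a methylene group, and that methylene links the alkyne to a benzene ring with a chlorine meta to the link. The other reactant, `C[S:1][OH:9]`, is a small sulfenic acid: S1 bears a methyl group and O9, and O9 bears H9. The product side is a single molecule, `C[S@@:1](/[CH:2]=[CH:8]/Cc1cccc(Cl)c1)=[O:9]`.

As drawn, from left to right, this step is a syn addition of a sulfenic acid to an alkyne over five centres, giving the vinyl sulfoxide.

Two bonds are new on the product side. C8-H9 forms, and H9 passes from oxygen to the internal alkyne carbon. C2-S1 forms, and that ties the sulfur to the terminal carbon. O9-H9 breaks. The link between C8 and C2, drawn triple in the alkyne, is drawn double in the product. The sulfur-oxygen link, drawn single in the acid, is drawn double in the sulfoxide. In the product, S1 has three groups around it besides its lone pair as drawn: the methyl group, O9 and C2. C8 holds the former H9 beside the methylene group.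

The comparison is of electronic energies in the gas phase; the two levels differ in how the energy is computed, not in the structures: the geometries are those of B3LYP-D3(BJ)/def2-SVP; by reaction energy is meant the difference between the separate, relaxed molecules of the two sides. The reaction energy of this step is -21.0 kcal/mol at B3LYP/def2-SVP, -27.5 kcal/mol at B3LYP-D3(BJ)/def2-SVP; the shift is -6.5 kcal/mol. Among the 289 steps counted for this class, the same change of level shifts the reaction energy by -7.2 kcal/mol in the median, by -9.7 kcal/mol to -5.6 kcal/mol in eight of ten; among those counted, this step lies inside that span. For a further step of this class, the estimate of the reaction energy at B3LYP-D3(BJ)/def2-SVP is the value at B3LYP/def2-SVP less 7.2 kcal/mol, with a margin of 2.5 kcal/mol (how far that span reaches from its median); it is the shift's spread that the margin measures: how near either level comes to the true value is another matter. For this step the rule yields -21.0 kcal/mol less 7.2 kcal/mol, that is -28.2 kcal/mol, against -27.5 kcal/mol at B3LYP-D3(BJ)/def2-SVP, a gap of 0.7 kcal/mol, inside the margin.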